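Look at the board with me and read this step from left to right: `c1coc(-c2ccc[c:6]([N:2]=[N+:7]=[N-:9])[n:5]2)c1>>c1coc(-c2ccc[c:6]3[n:2][n:7][n:9][n:5]23)c1`. What has to be made? One new bond, N5-N9, between the nitrogen of the six-membered ring and the open end of the azide group. What has to be broken? Nothing: every atom of the reactant keeps the neighbours it has, and the step is a ring closure within one molecule.

Now walk round the reactant with me. Start at N5, the ring nitrogen. On one side of it stands C6, the ring carbon that carries the azide group; on the other side stands the ring carbon that carries the furan ring, joined through the furan carbon next to oxygen. Walk along the chain from C6: N2, then N7, then N9. Where are the formal charges? N7 is drawn with a positive charge and N9 with a negative charge, and the product as drawn carries none.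

Count neighbours, and you see what the new bond does. N5 has two neighbours in the reactant and three in the product; N9 has one and then two. In the product you also count a new five-membered ring of one carbon and four nitrogens, and it shares an edge with the six-membered ring. What happens at C6? C6-N2, a single bond in the azide, gains double-bond character. And the furan ring? None of its atoms bears a label, and it comes along unchanged as a substituent.

How high is the barrier to this closure?

Energies are electronic, at B3LYP-D3(BJ)/def2-SVP; the barrier is counted from the minimum at the reactant end of the path; each number in a solvent rests on single points at the gas-phase geometries and is set against the gas phase; 0.5 kcal/mol or less counts as about the same. In the calculation, this ring closure has a barrier of 20.1 kcal/mol in the gas phase. For acetonitrile, the conductor-like model lowers the barrier by 0.9 kcal/mol; SMD lowers it by 1.7 kcal/mol. For toluene, the conductor-like model lowers the barrier by 0.5 kcal/mol; SMD lowers it by 1.2 kcal/mol: the first counts as about the same as in the gas phase. Between the two solvents in the conductor-like model the barrier differs by 0.4 kcal/mol, which counts as about the same. Charges are IAO charges. The labelled atoms are C6, the ring carbon bearing the azide group, N5, the ring nitrogen, and N2, N7 and N9, the three azide nitrogens, and the bonds that change at them are N5-N9, C6-N2 and N7-N9. The labelled atoms bear 0.35 e less charge, whatever its sign, at the transition state than at the reactant end of the path. Of every 100 steps computed alike whose labelled atoms bear over 0.10 e less charge, signs aside, at the transition state, acetonitrile in the conductor-like model lowers the barrier in 31, leaves it about the same in 36 and raises it in 33: this step is one of the 31 with the lower barrier; in SMD acetonitrile lowers this step's barrier.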